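`c1[cH:7][c:4]([c:5](Cl)cc1)-[n:3]1[n:6]c(-c2ccc(OC)cc2)c2[c:8]1[O:1]S(C[C@@H]2c1ccc(Br)c(c1)C)(=O)=O` is case A. Starting from its methoxy group, the walk crosses a benzene ring and arrives at a carbon of a pyrazole. That pyrazole is fused to a ring holding O1, a sulfonyl group, a methylene and a methine carbon, and the methine carbon carries a benzene ring with a bromine and a methyl group. N3 of the pyrazole then leads through N3-C4 to a chlorobenzene ring, and that bond is the axis. Next to the axis of case A, N6 is bare, C8 belongs to a fused ring, C7 bears a hydrogen and C5 bears a chlorine. Both geometries and energies stem from OrbMol v2, which is a neural network potential.

`C1CNCc2c1nc(s2)C(=O)Nc1[c:16](Cl)[c:9](-[c:15]2[c:11]3c(cc[cH:10]2)n(n[cH:12]3)C)[cH:14]cc1` is case B. Starting from the saturated ring with its secondary amine, the walk passes through a fused thiazole and then along an amide whose nitrogen sits on a benzene ring. C9 of that ring is tied through C15-C9 to the benzene half of an indazole, whose other half carries a methyl group on nitrogen. Next to the axis of case B, C16 bears a chlorine, C14 bears a hydrogen, C11 belongs to a fused ring and C10 bears a hydrogen.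

`n1cnc(COc2[n:24][n:20]3c(cn[n:19][c:23]3-[c:22]3[cH:17]cc(F)c[c:21]3F)c2-c2c(F)cccc2)n1C` is case C. Starting from the methyl group on a triazole, the walk follows a methylene and an oxygen onto a pyrazole, which also carries a fluorobenzene ring. This pyrazole shares N20 with a triazine ring, and C23 of that triazine holds, through C23-C22, a difluorobenzene ring. Around C23-C22 of case C, C21 bears a fluorine, C17 bears a hydrogen, N20 belongs to a fused ring and N19 is bare. In each the step is the passage of two linked aromatic rings through one plane.

How do the three barriers rank? Take each passage in turn. In the flat form of case A C8 lines up with C7, and N6 with C5. Where C8 of case A passes C7, the nearest approach is O1···H7 at 2.06 Å. In the first minimum the twist of one ring against the other of case A is about 65°, at the saddle point 2°, in the second minimum about 65°. These molecules differ in more than the groups beside the axis. Going through the plane brings C11 of case B past C14 and C10 past C16. At the saddle point, where C11 of case B meets C14, H12···H14 is down to 1.70 Å. The twist of one ring against the other of case B reads 0° at the transition state, against about 60° in the first minimum and about 60° in the second minimum. The potential was trained to match ωB97M-V/def2-TZVPD. Going through the plane brings N20 of case C past C17 and N19 past C21. Where N20 of case C passes C17, N24···H17 closes to 2.07 Å in the transition structure. The angle between the two ring planes of case C is about 50° in the first minimum, 1° at the saddle point and about 50° in the second minimum.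

The measure is gas-phase electronic energy, from the starting form. The calculation finds a climb of 8.8 kcal/mol to the saddle point for case A and a saddle point 13.9 kcal/mol above the start for case B. It also gives a saddle point 3.5 kcal/mol above the start for case C. One starting conformer of each molecule was followed. The end of case A lies at 0.8 kcal/mol against the start, which counts as level, and the end of case B lies at 0.0 kcal/mol against the start, which counts as level. A single way over the top was found in each molecule, and more may exist. The end of case C lies at 0.6 kcal/mol against the start, which counts as level. Ranked by rising barrier: case C, case A, case B.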